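Two bonds have to be made in `C[CH:8]=[N+:3]=[N-:4].C/[CH:9]=[N:1]/C>>C[C@@H:8]1[N:3]=[N:4][N:1](C)[C@@H:9]1C`: C8-C9 and N4-N1. No atom leaves either reactant, and every atom of both reappears in the drawn product. C8-N3 drops to a single bond, and C9-N1 drops to a single bond. N3-N4 is drawn double on both sides of the arrow. The step drawn here, read from left to right, is a 1,3-dipolar cycloaddition of a diazo compound to an imine.

The diazo compound `C[CH:8]=[N+:3]=[N-:4]` carries one methyl group on C8, which is doubly bonded to N3. N3 bears the formal positive charge and the terminal N4 the formal negative charge. The imine `C/[CH:9]=[N:1]/C` carries a methyl group on C9 and another on N1, and these two atoms share a double bond. C8 and N4 are the two ends of the chain C8, N3, N4, while C9 and N1 are the two ends of the imine double bond. Joining end to end gives the five-membered ring of `C[C@@H:8]1[N:3]=[N:4][N:1](C)[C@@H:9]1C`, which runs C8, N3, N4, N1, C9 and carries a methyl group on each of C8, N1 and C9. This ring has no formal charges. C8 and C9 each have four different neighbours in it, so the drawing shows two stereocentres.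

What the structures leave open is the energy and the bond orders along the path. Throughout, barriers are counted from the complex of the two partners; unless something else is named they are given in electronic energy, in the gas phase, at B3LYP-D3(BJ)/def2-SVP. Likewise, bond orders are Wiberg bond orders in the IAO basis and charges are IAO charges.

The distances to follow are those between C8 and C9 and between N4 and N1: at 2% of the stretch of the path in which the bonds change the electronic energy at B3LYP-D3(BJ)/def2-SVP in the gas phase is 8.6 kcal/mol above the complex of the two partners, with C8-C9 at 2.60 Å (bond order 0.07), N4-N1 at 2.58 Å (0.05). Where does the transition state lie? The transition state lies at 38% of the stretch of the path in which the bonds change. How high does it stand? The path has a barrier in electronic energy above the complex of the two partners at B3LYP-D3(BJ)/def2-SVP in the gas phase that comes to 19.9 kcal/mol. Next to it stands a barrier in electronic energy above the complex of the two partners at ωB97M-V/def2-TZVP//B3LYP-D3(BJ)/def2-SVP in the gas phase that comes to 21.8 kcal/mol. What share of their change in bond order have the two forming bonds made at that point? The two forming bonds have made 36% of their change in bond order at the transition state, on average: by that measure (under 40% early, over 60% late) it is early; where it lies on the way, in per cent of the stretch, is another measure. The path runs in one stage.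

At the next point, C8-C9 and N4-N1 are again the bonds to read: at 74% of the stretch of the path in which the bonds change the electronic energy at B3LYP-D3(BJ)/def2-SVP in the gas phase is 0.5 kcal/mol below the complex of the two partners, with C8-C9 at 1.62 Å (bond order 0.91), N4-N1 at 1.82 Å (0.74). At 74% of that stretch the path is not yet at its end: the energy there lies 22.8 kcal/mol above the minimum at the product end of the path. The step has a reaction energy in electronic energy between the minima at the two ends of the path at B3LYP-D3(BJ)/def2-SVP in the gas phase that comes to -23.3 kcal/mol.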